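In `O=c1o[cH:9][cH:5][cH:2][cH:3]1.CO/[CH:4]=[CH:8]/C=O>>CO[C@H:4]1[C@H:9]2OC(=O)[C@H:3]([CH:2]=[CH:5]2)[C@@H:8]1C=O`, the reacting carbon C9 carries the ring oxygen, the reacting carbon C3 carries the ring carbonyl carbon, a methoxy group sits on C4 and a formyl group sits on C8. As drawn, from left to right, this step is a Diels-Alder reaction of a 2-pyrone with an alkene. The ring reactant is an unsaturated cyclic ester, a six-membered ring of five carbons and one oxygen. The open-chain reactant is an aldehyde whose two alkene carbons each bear one hydrogen, with the methoxy group and the formyl group trans across the double bond. On the product side, C3-C8 forms and C9-C4 forms, and as drawn no bond breaks. C5-C9, C3-C2 and C8-C4 each drop to a single bond, and C2-C5 rises to a double bond. The product is a bicyclic lactone. Its carbocycle runs through C3, C2, C5, C9, C4 and C8, and a bridge of the ring oxygen and the carbonyl carbon spans C9 and C3. C3, C9, C4 and C8 each carry one hydrogen in the product, and all four are drawn as stereocentres. The energies are electronic, in the gas phase; a reaction energy is the difference between the separate, relaxed molecules of the two sides; the two levels differ in how the energy is computed, not in the structures: the geometries are those of B3LYP-D3(BJ)/def2-SVP. From M06-2X/def2-TZVP to ωB97M-V/def2-TZVP this step's reaction energy goes from -16.2 kcal/mol to -20.5 kcal/mol: the reaction energy shifts by -4.3 kcal/mol. In this class, with 317 steps counted, the median shift is -4.1 kcal/mol and eight of ten fall between -4.7 kcal/mol and -3.5 kcal/mol; among those counted, this step lies inside that span. Given a further step of the class, its reaction energy at M06-2X/def2-TZVP less 4.1 kcal/mol stands for the one at ωB97M-V/def2-TZVP, give or take 0.6 kcal/mol, as far as that span reaches from the median; the margin tells how well the one level can stand in for the other in this class, not how accurate either is. On this step: -16.2 kcal/mol less 4.1 kcal/mol gives -20.3 kcal/mol, where ωB97M-V/def2-TZVP gives -20.5 kcal/mol, a gap of 0.2 kcal/mol, inside the margin.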